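`O=C(c1ccc([C:8]#[N+:5][S-:2])cc1)C(F)(F)F.[CH:6]#[CH:1]`

The bonds that have to be made are C8-C6 and S2-C1, and none has to be broken: `O=C(c1ccc([C:8]#[N+:5][S-:2])cc1)C(F)(F)F.[CH:6]#[CH:1]>>O=C(c1ccc(-[c:8]2[n:5][s:2][cH:1][cH:6]2)cc1)C(F)(F)F`. The step drawn here, read from left to right, is a 1,3-dipolar cycloaddition of a nitrile sulfide to an alkyne.

What does each molecule bring? `O=C(c1ccc([C:8]#[N+:5][S-:2])cc1)C(F)(F)F` is a benzene ring with two substituents para to each other. One is a trifluoroacetyl group: a ketone carbonyl carbon bonded to the benzene ring and to a trifluoromethyl group. The other is the reacting chain: C8 is bonded to the benzene ring and triple-bonded to N5, and N5 is bonded to S2. As drawn, N5 carries a formal positive charge and S2 a formal negative charge. The partner, `[CH:6]#[CH:1]`, is ethyne: C6 and C1 are joined by a triple bond, and each carries one hydrogen and no other substituent.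

Which atoms meet? Each end of the chain takes one end of the alkyne: C8 bonds to C6, and S2 bonds to C1. S2 stays bonded to N5 throughout.

What becomes of the two triple bonds? C8-N5 and C6-C1 each keep their two atoms joined and give up bond order, and both end as bonds of a ring.

What is new in the product? `O=C(c1ccc(-[c:8]2[cH:6][cH:1][s:2][n:5]2)cc1)C(F)(F)F` holds a five-membered isothiazole ring, built from C8, N5, S2, C1 and C6. C8 now bears the benzene ring, N5 and C6; C6 bears C8 and its hydrogen; C1 bears S2 and its hydrogen. The formal charges on N5 and S2 are gone. The ketone group takes part in none of the bond changes.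

Barriers from the separated molecules, in electronic energy, in the gas phase, on geometries optimised at B3LYP-D3(BJ)/def2-SVP. This step's barrier is 11.2 kcal/mol at M06-2X/def2-TZVP and 9.7 kcal/mol at ωB97M-V/def2-TZVP: it moves by -1.5 kcal/mol. The class's own record, 298 steps computed alike: a median move of -1.8 kcal/mol, eight of ten from -2.5 kcal/mol to -1.2 kcal/mol: this step lies inside that span. A next step of this class computed alike: its barrier at M06-2X/def2-TZVP plus the class's median, give or take 0.7 kcal/mol, is what to expect at ωB97M-V/def2-TZVP: it held in eight of ten or more of these steps. Held against this step: the sum, 9.4 kcal/mol, lies 0.3 kcal/mol from the barrier at ωB97M-V/def2-TZVP, 9.7 kcal/mol: inside the allowance.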